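Bonds to make and break in `Cc1cccc([C:6](=[O:2])[CH2:8][SiH:1](C)C)c1>>Cc1cccc([C:6]([O:2][SiH:1](C)C)=[CH2:8])c1`: Si1-O2 forms, Si1-C8 breaks. The step drawn here, read from left to right, is a 1,3-shift of a silyl group from carbon to oxygen.

Left side: a ketone. The carbonyl carbon C6 has its double bond to O2 and two carbon neighbours, an aryl ring and the methylene carbon C8. That ring is a benzene ring with a methyl group meta to the position holding C6. C8 carries two hydrogens and the silyl group, whose silicon, Si1, bears two methyl groups and one hydrogen. O2 is terminal here, with C6 as its one neighbour.

Right side: a silyl enol ether, with O2 as the bridge between C6 and Si1. C6-O2 drops to a single bond. C8-C6 rises to a double bond. C8 is now a terminal methylene carbon, with C6 as its one heavy neighbour. C6 is a vinylic carbon holding O2, C8 and the aryl ring. Neither molecule carries a formal charge.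

A reaction energy is the difference between the reactant and the product, each at its lowest located minimum; the two levels differ in how the energy is computed, not in the structures: the geometries are those of B3LYP-D3(BJ)/def2-SVP; the comparison is of electronic energies in the gas phase. For this step the calculation gives a reaction energy of -6.1 kcal/mol at B3LYP-D3(BJ)/def2-SVP and of -8.5 kcal/mol at B3LYP-D3(BJ)/def2-TZVP; the shift is -2.4 kcal/mol. Over 203 counted steps of this class, the same change of level shifts the reaction energy by -2.5 kcal/mol in the median, by -3.3 kcal/mol to -1.8 kcal/mol in eight of ten; among those counted, this step lies inside that span. As to a further step of the class, take 2.5 kcal/mol off the value at B3LYP-D3(BJ)/def2-SVP, and the result estimates that step's reaction energy at B3LYP-D3(BJ)/def2-TZVP, usually to within 0.8 kcal/mol (how far that span reaches from its median); what the margin covers is the shift's spread among the counted steps, not the error of either level. On this step: -6.1 kcal/mol less 2.5 kcal/mol gives -8.6 kcal/mol; the calculation at B3LYP-D3(BJ)/def2-TZVP has -8.5 kcal/mol; the two values lie 0.1 kcal/mol apart, inside the margin.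

How often such an estimate holds was counted on some computed cases of the class; for further cases it may hold less often.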